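How close do the two reacting carbons stand at the transition state of this step? Work toward that answer with me from the drawn structures. Here is the step: `c1c(ccc(c1)-c1occ(CO[C:4](C)C)n1)Cl.N#C[CH:5]=[CH2:6]>>Clc1ccc(-c2occ(CO[C:4]([CH2:6][CH:5]C#N)(C)C)n2)cc1`. As drawn, the step is an addition of a carbon radical to an alkene bearing an acceptor group.

What do you see on the left? The substrate carries its unpaired electron on C4. Which groups sit on C4? You find two methyl groups and an ether oxygen. That oxygen is tied through a methylene link to a five-membered ring holding one oxygen and one nitrogen, and this ring bears a chlorophenyl group. In the acrylonitrile, C5 and C6 share a double bond; C5 carries the cyano group, and C6 is the methylene end.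

Which bonds change? C4-C6 is the new bond, and C6-C5 becomes a single bond. In the product, the unpaired electron sits on C5, right beside the cyano group. Now ask yourself two things: how far apart are C4 and C6 in the transition structure, and how much has the double bond stretched there?

The computed structure shows C4-C6 of length 2.33 Å at the saddle point, beside a C6-C5 length of 1.36 Å at the saddle. Compare C6-C5 at 1.33 Å at the path's reactant end. Then look across to C4-C6 at 1.56 Å at the path's end, with a C6-C5 separation of 1.49 Å at the product end of the path.

What about the energy? For all that comes now, counting starts at the complex of the two partners, in gas-phase free energy (low modes after Grimme, at 298 K and 1 atm). The neural network potential OrbMol v2 gave energies and structures. How high is the climb? It comes out as a barrier of 4.1 kcal/mol. And where does the step finish? The computation finds a reaction energy that comes to -19.2 kcal/mol between the path's two minima. The barrier is counted from one arrangement and conformer of the partners, and a lower one is not ruled out. The potential stands in for ωB97M-V/def2-TZVPD.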